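From the drawn reaction `C[C:7](C)=[C:3]=O.Cl[C:9]#[CH:5]>>C[C:7]1(C)[C:3](=O)[CH:5]=[C:9]1Cl`, the new bonds are C7-C9 and C3-C5, while C7-C3 drops to a single bond and C5-C9 drops to a double bond; no bond is lost entirely. The step drawn here, read from left to right, is a [2+2] cycloaddition of a ketene with an alkyne to a cyclobutenone. The left side holds two molecules. The ketene `C[C:7](C)=[C:3]=O` has two methyl groups on C7, and its C3 ends in a carbonyl oxygen. The alkyne `[CH:5]#[C:9]Cl` has a chlorine atom on C9 and a hydrogen atom on C5. The right side holds one molecule, `C[C:7]1(C)[C:3](=O)[CH:5]=[C:9]1Cl`, with a four-membered ring of carbon atoms. The chlorine-bearing alkyne carbon is the one that meets the methyl-bearing ketene carbon, and the hydrogen-bearing alkyne carbon meets the carbonyl carbon. In the product, C3 is a ring ketone carbon, C7 a quaternary carbon, and C5 and C9 the two alkene carbons of the ring. The two reaction energies told here are taken between the separate, relaxed molecules of the two sides, as the product side's energy less the reactant side's; energies, geometries and harmonic frequencies alike come from B3LYP-D3(BJ)/def2-SVP, gas phase; the class is one in which two molecules become one. The electronic reaction energy of this step, -55.1 kcal/mol, becomes -51.3 kcal/mol with zero-point energy: the correction amounts to +3.8 kcal/mol. Zero-point energy is what vibrations hold even at absolute zero; where two molecules join, part of their translation and rotation turns into new vibrations, which add to the product side's zero-point energy. Leaving the class aside and counting all 22,029 computed steps in which two molecules become one, none larger than 28 non-hydrogen atoms, around a median of +4.5 kcal/mol, four in five of the corrections lie from +3.4 kcal/mol to +5.6 kcal/mol; without a class to go by, the estimate is the electronic reaction energy plus 4.5 kcal/mol, give or take 1.1 kcal/mol. That count is mostly of cycloadditions, though, and a whole class of any kind can lie outside its margin. Within the class, over 76 counted steps, the correction has its median at +4.0 kcal/mol; +3.5 kcal/mol to +5.2 kcal/mol holds four of five; this step lies inside that range. On a further step of the class the estimate of the reaction energy with zero-point energy is its electronic reaction energy plus 4.0 kcal/mol, give or take 1.2 kcal/mol, that range's farthest reach from its median; the two margins come from how far the corrections scatter; the error of the level itself is in neither. Worked on this step, the rule by the count of molecules gives -50.6 kcal/mol; computed: -51.3 kcal/mol; 0.7 kcal/mol apart, inside the count's margin of 1.1 kcal/mol. The class's rule, worked likewise: -55.1 kcal/mol plus 4.0 kcal/mol gives -51.1 kcal/mol, 0.2 kcal/mol from the computed -51.3 kcal/mol, inside the class's margin of 1.2 kcal/mol; on this step the class's rule is the closer of the two.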